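Question: how far along its path does the saddle point of this step lie, how does that position go with the reaction energy, and does this step go with its class?

The path starts at its reactant end, before any bond has started to change, with the two partners still unbonded to each other, and the whole step reads `C/[N+:6]([O-:8])=[CH:2]/C1CC1.FC(F)(F)[C:4]#[CH:5]>>C[N:6]1[O:8][C:4](C(F)(F)F)=[CH:5][C@H:2]1C1CC1`.

The step drawn here, read from left to right, is a 1,3-dipolar cycloaddition of a nitrone to an alkyne.

One partner, `C/[N+:6]([O-:8])=[CH:2]/C1CC1`, has a carbon-nitrogen double bond between C2 and N6. N6 carries a formal positive charge, a methyl group and O8, and O8 carries a formal negative charge. C2 carries one hydrogen and a cyclopropyl group. The other partner, `FC(F)(F)[C:4]#[CH:5]`, has a carbon-carbon triple bond between C4 and C5. C5 is the alkyne end and carries one hydrogen, while C4 carries a trifluoromethyl group, whose carbon bears three fluorines.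

Reading the two sides of the reaction against each other gives the bonds at stake. C2-C5 forms, joining the carbon with the cyclopropyl group to the alkyne carbon with the hydrogen. O8-C4 forms, joining the oxygen to the alkyne carbon with the trifluoromethyl group. C2-N6 drops to a single bond. C5-C4 drops to a double bond. N6 and O8 stay joined in the drawn product.

That product, `C[N:6]1[O:8][C:4](C(F)(F)F)=[CH:5][C@H:2]1C1CC1`, has no formal charges, and its ring runs through N6, O8, C4, C5 and C2. The cyclopropyl group stands on C2, one end of the new C2-C5 bond. The trifluoromethyl group stands on C4, one end of the new O8-C4 bond. The methyl group stands on N6, which is bonded to both C2 and O8 in the product. C2 now carries four different groups: the hydrogen, the cyclopropyl group, N6 and C5, and the product is drawn with one configuration there. C5 keeps its hydrogen.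

At the saddle point the reacting atoms form a ring of five atoms.

How far a bond has come means the share that it has made of its change in Wiberg bond order between the path's two ends; energies are electronic, at B3LYP-D3(BJ)/def2-SVP, in the gas phase, counted from the complex of the two partners. The step has a barrier of 11.1 kcal/mol and a reaction energy of -45.3 kcal/mol. The saddle point has C2-C5 at 2.24 Å (bond order 0.32) and O8-C4 at 2.08 Å (bond order 0.31). The 223 steps of its class, computed alike, have a median of 31% for how far the two forming bonds have come at the saddle point, and eight of ten lie between 28% and 33%; here it is 30% on the mean: this step lies inside that span. Up to a reaction energy of -43.3 kcal/mol, their median, these steps make up the more downhill half, with saddle points at a median of 29%; the other half at 32%: in this class the bonds have come less far at the saddle points of the more downhill steps; this step is of the more downhill half. The 87 classes computed alike, cut in three by their median reaction energies: in the most downhill third (-107.9 kcal/mol to -31.5 kcal/mol) the classes' saddle points lie at a median of 27%, in the middle third at 39%, in the third at the uphill end (-9.5 kcal/mol to +39.7 kcal/mol) at 51%; this step's class, at -43.3 kcal/mol, is of the first third; for related steps textbooks know this direction, the more downhill the earlier the saddle point, as the Hammond postulate. Within 3 points of the median of this step's class: there lie eight of ten or more of its steps, and so much a next step of the class has to allow for; less far the more downhill that next step is.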